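I start with what is drawn. The bromo reaction is `Br/[CH:1]=[CH:5]/[CH:8]=[CH2:9].COc1ccccc1[CH:4]=[O:2]>>COc1ccccc1[C@H:4]1[CH2:9][CH:8]=[CH:5][C@@H:1](Br)[O:2]1`. The hydrogen reaction uses `[CH2:9]=[CH:8][CH:5]=[CH2:1]` as its diene and keeps the aldehyde `COc1ccccc1[CH:4]=[O:2]`. I read the chain: C1, C5, C8, C9. C1 and C9 are its two ends. C9 is a plain methylene end in both reactions. C4 is the carbonyl carbon and O2 is its oxygen. C4 carries the aryl ring, and a methoxy group stands on the ring carbon next to that attachment. Two bonds form: C9-C4 and C1-O2. C8-C5 rises to a double bond. C4-O2, C1-C5 and C8-C9 each drop to a single bond. The product is a six-membered ring holding one oxygen.

Now the one change. The bromine stands on C1, an atom that takes on a new bond, and the hydrogen member has a hydrogen there. So the group sits right at the forming C1-O2 bond, at the opposite end of the chain from C9.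

What would a bromine do here? The forecaster reasoned that it would draw electron density out of the diene. It thought the diene would then be a poorer donor toward the carbonyl carbon. It judged that the lone pairs on bromine would fall short of offsetting that loss. The product might gain some help from the bromine next to the ring oxygen, but the forecaster argued that this help would come too late to count at the transition state. The forecaster expected the hydrogen member to have the lower barrier, and it guessed a size for the gap.

The setting, unless another is named: electronic energy, ωB97M-V/def2-TZVP//B3LYP-D3(BJ)/def2-SVP, the gas phase, with a barrier measured from the separated molecules. On the two members: the blind forecast that the hydrogen member would have the lower barrier does not hold: the barrier in electronic energy above the separated molecules at ωB97M-V/def2-TZVP//B3LYP-D3(BJ)/def2-SVP in the gas phase for the bromo member, 23.6 kcal/mol, is lower than that for the hydrogen member, 24.8 kcal/mol. The blind forecast of 1.5 kcal/mol for the gap by which the hydrogen member would lie below the other, both barriers taken in electronic energy above the separated molecules at ωB97M-V/def2-TZVP//B3LYP-D3(BJ)/def2-SVP in the gas phase, came out 2.7 kcal/mol too large. From the hydrogen member to the bromo member, the barrier in electronic energy above the separated molecules at ωB97M-V/def2-TZVP//B3LYP-D3(BJ)/def2-SVP in the gas phase of the bromo member lies 1.2 kcal/mol below that of the hydrogen member.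

Now I look at each transition state. In each member the reacting atoms form a ring of six atoms, and the shape is endo. Bond orders are Wiberg bond orders in the IAO basis and charges are IAO charges, at B3LYP-D3(BJ)/def2-SVP. The bromine stands on C1. The bond to ask about there is C1-O2. I find C1-O2 at 1.98 Å at the transition state of the bromo member, and beside it C1-O2 at 1.95 Å at the transition state of the hydrogen member. The other new bond is C9-C4. C9-C4 at the transition state of the hydrogen member, 2.09 Å, is longer than that bond at the transition state of the bromo member, 2.02 Å. I stay with the hydrogen member for a moment. C9-C4 and C1-O2 are about equally far along at the transition state of the hydrogen member. The transition state is central in both members.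

Back to the atom that carries the change. The charge on C1 at the transition state of the bromo member, -0.06 e, is more positive than that at the transition state of the hydrogen member, -0.12 e. Elsewhere among the reacting atoms, the two members are about the same in the charge on C9, the charge on C4 and the charge on O2, all at the transition state.

Where does each step end? The reaction energy in electronic energy between the separate, relaxed molecules of the two sides at ωB97M-V/def2-TZVP//B3LYP-D3(BJ)/def2-SVP in the gas phase for the bromo member, -26.2 kcal/mol, is lower than that for the hydrogen member, -24.9 kcal/mol. I take one more look at the two barriers. The barrier in electronic energy above the separated molecules at B3LYP-D3(BJ)/def2-SVP in the gas phase for the hydrogen member, 20.0 kcal/mol, and that for the bromo member, 19.5 kcal/mol, are about the same.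

Does the C9-C4 distance at the transition state go along with the barrier in this pair? In this pair the lower barrier in electronic energy above the separated molecules at ωB97M-V/def2-TZVP//B3LYP-D3(BJ)/def2-SVP in the gas phase goes with the shorter C9-C4 distance at the transition state.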